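`C[S@:4]([CH2:9][C:7](C(F)(F)F)=[CH2:2])=[O:6]`

We begin on the left side of the board. Sulfur S4 carries a methyl group, the oxygen O6 and the methylene carbon C9. C9 is joined to C7, which bears the trifluoromethyl group and a double bond to the methylene carbon C2. Let us write the whole change out: `C[S@:4]([CH2:9][C:7](C(F)(F)F)=[CH2:2])=[O:6]>>C[S:4][O:6][CH2:2][C:7](C(F)(F)F)=[CH2:9]`.

As drawn, from left to right, this step is a [2,3]-sigmatropic rearrangement of an allylic sulfoxide or selenoxide (the Mislow-Evans type).

Comparing the two sides, we see that C2-O6 forms and C9-S4 breaks. C7-C9 rises to a double bond, C2-C7 drops to a single bond, and S4-O6 drops to a single bond. At the transition state the reacting atoms form a ring of five atoms: S4, O6, C2, C7 and C9.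

What should we make of this from the structures alone? The forecaster pictured all of it in one step, with no intermediate. The forecaster reasoned that the trifluoromethyl group would polarize the alkene. It reasoned that C2 should become a better target for the incoming oxygen, and that the allyl fragment should better accommodate the charge building on the stretching carbon-sulfur bond. Both effects should lower the barrier slightly, and the forecaster judged them small for a fairly apolar transition state.

The forecaster argued that the product would trade a strong sulfur-oxygen linkage and the carbon-sulfur bond for a weaker sulfur-oxygen single bond and a carbon-oxygen bond. The forecaster judged the alkene substitution to be alike on both sides and expected no compensation from it. The forecaster concluded that the step would be uphill.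

Now we need an energy. Barriers are counted from the reactant at its lowest located minimum; unless something else is named they are given in electronic energy, in the gas phase, at ωB97M-V/def2-TZVP//B3LYP-D3(BJ)/def2-SVP. For our saddle point, the calculation gives a barrier of 25.1 kcal/mol in electronic energy above the reactant at its lowest located minimum at ωB97M-V/def2-TZVP//B3LYP-D3(BJ)/def2-SVP in the gas phase. The blind forecast of 24.0 kcal/mol for the barrier in electronic energy above the reactant at its lowest located minimum at ωB97M-V/def2-TZVP//B3LYP-D3(BJ)/def2-SVP in the gas phase lies 1.1 kcal/mol under the calculated value and counts as a hit.

A second starting point brings a barrier of 25.1 kcal/mol in electronic energy above the minimum at the reactant end of the path at ωB97M-V/def2-TZVP//B3LYP-D3(BJ)/def2-SVP in the gas phase.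

Next we keep the structures and change the method. On the geometries optimised at B3LYP-D3(BJ)/def2-SVP, the saddle point's and those of the minima on both sides, the barrier in electronic energy above the reactant at its lowest located minimum in the gas phase comes to 13.3 kcal/mol at B3LYP-D3(BJ)/def2-SVP, 19.6 kcal/mol at M06-2X/6-311+G(d,p), 22.6 kcal/mol at PBE0-D3(BJ)/def2-TZVP and 25.1 kcal/mol at ωB97M-V/def2-TZVP. We can also write each step away from the geometry's own method. Going from B3LYP-D3(BJ)/def2-SVP to M06-2X/6-311+G(d,p)//B3LYP-D3(BJ)/def2-SVP, in electronic energy in the gas phase, raises the barrier, counted from the reactant at its lowest located minimum, by 6.3 kcal/mol. In the same way, going from B3LYP-D3(BJ)/def2-SVP to PBE0-D3(BJ)/def2-TZVP//B3LYP-D3(BJ)/def2-SVP, in electronic energy in the gas phase, raises the barrier, counted from the reactant at its lowest located minimum, by 9.3 kcal/mol.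

One last variation remains for the barrier. Going from the gas phase to a conductor-like polarizable continuum model of acetonitrile at B3LYP-D3(BJ)/def2-SVP, in electronic energy, raises the barrier, counted from the reactant at its lowest located minimum, by 2.2 kcal/mol. The second model of that solvent comes next: going from the gas phase to the SMD (solvation model based on density) continuum model of acetonitrile at B3LYP-D3(BJ)/def2-SVP, in electronic energy, raises the barrier, counted from the reactant at its lowest located minimum, by 1.3 kcal/mol. We turn to the other solvent. Going from the gas phase to a conductor-like polarizable continuum model of toluene at B3LYP-D3(BJ)/def2-SVP, in electronic energy, raises the barrier, counted from the reactant at its lowest located minimum, by 1.2 kcal/mol. Its second model closes the series: going from the gas phase to the SMD (solvation model based on density) continuum model of toluene at B3LYP-D3(BJ)/def2-SVP, in electronic energy, moves the barrier, counted from the reactant at its lowest located minimum, by 0.5 kcal/mol, which counts as about the same.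

Where does the step lead? We start with a reaction energy in electronic energy between the minima at the two ends of the path at B3LYP-D3(BJ)/def2-SVP in the gas phase that comes to -8.2 kcal/mol. The path ends with a reaction energy in electronic energy between the minima at the two ends of the path at ωB97M-V/def2-TZVP//B3LYP-D3(BJ)/def2-SVP in the gas phase that comes to 2.4 kcal/mol. The last count gives a reaction energy in electronic energy between the separate, relaxed molecules of the two sides at ωB97M-V/def2-TZVP//B3LYP-D3(BJ)/def2-SVP in the gas phase that comes to 2.4 kcal/mol. The blind forecast of 7.0 kcal/mol for the reaction energy in electronic energy between the separate, relaxed molecules of the two sides at ωB97M-V/def2-TZVP//B3LYP-D3(BJ)/def2-SVP in the gas phase lies 4.6 kcal/mol over the calculated value.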